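`FC(F)(F)/[CH:7]=[CH:3]/[CH:2]=[CH2:8].C/[CH:5]=[CH:9]/C=O`

One group is all I change: the substituent on C7 of the diene. I start with the trifluoromethyl member, `C=C/C=C/C(F)(F)F`. Beside it I set the methylthio member, `C=C/C=C/SC`. The partner in both is `C/C=C/C=O`. I write out the reactions, trifluoromethyl then methylthio: `FC(F)(F)/[CH:7]=[CH:3]/[CH:2]=[CH2:8].C/[CH:5]=[CH:9]/C=O>>C[C@@H:5]1[CH2:8][CH:2]=[CH:3][C@@H:7](C(F)(F)F)[C@H:9]1C=O` and `CS/[CH:7]=[CH:3]/[CH:2]=[CH2:8].C/[CH:5]=[CH:9]/C=O>>CS[C@@H:7]1[CH:3]=[CH:2][CH2:8][C@@H:5](C)[C@@H:9]1C=O`.

Now I read the labels. C8 is a bare methylene end. C7 is the other end of the diene, and it carries the varied group. C5 carries a methyl group. C9 carries the formyl group. C8-C5 forms. C7-C9 forms. A ring of six atoms closes. C2-C3 rises to a double bond. C8-C2 drops to a single bond. C3-C7 drops to a single bond. C5-C9 drops to a single bond.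

That settles the position. The varied group sits directly on an atom that gains a bond, and that atom is C7. Three things are open. How high is the barrier with each group? What becomes of C7-C9 at the transition state? What becomes of C8-C5, the bond at the other end of the diene?

For the energies, what follows is electronic energy at ωB97M-V/def2-TZVP on geometries from B3LYP-D3(BJ)/def2-SVP in the gas phase, with each barrier counted from the separated molecules, wherever nothing else is named. I take the barrier now. From the methylthio member to the trifluoromethyl member the barrier in electronic energy above the separated molecules at ωB97M-V/def2-TZVP//B3LYP-D3(BJ)/def2-SVP in the gas phase goes up by 3.0 kcal/mol, from 15.7 kcal/mol to 18.7 kcal/mol.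

Now I look at each transition state. The group stands on C7. The bond to ask about next is C7-C9. C7-C9 at the transition state of the trifluoromethyl member, 2.47 Å, is shorter than that bond at the transition state of the methylthio member, 2.69 Å. I note that and go on to the other new bond, C8-C5. C8-C5 at the transition state of the methylthio member, 1.99 Å, is shorter than that bond at the transition state of the trifluoromethyl member, 2.06 Å.

Distances alone leave the progress open. For progress I turn to bond orders, and bond orders are Wiberg bond orders in the IAO basis, at B3LYP-D3(BJ)/def2-SVP. Which new bond has come further in the trifluoromethyl member? At the transition state of the trifluoromethyl member, C8-C5 is further along than C7-C9. And in the methylthio member? At the transition state of the methylthio member, C7-C9 is less advanced than C8-C5. How far have the two forming bonds come on average? The mean share of their change in bond order that the two forming bonds have made at the transition state of the methylthio member, 34%, and that at the transition state of the trifluoromethyl member, 36%, are about the same. How evenly do they change? The synchronicity at the transition state of the methylthio member, 0.50, is smaller than that at the transition state of the trifluoromethyl member, 0.69. Where on the path do these saddle points stand? The transition state is early in both members. Where does the step end? The reaction energy in electronic energy between the separate, relaxed molecules of the two sides at ωB97M-V/def2-TZVP//B3LYP-D3(BJ)/def2-SVP in the gas phase for the methylthio member, -40.2 kcal/mol, and that for the trifluoromethyl member, -41.0 kcal/mol, are about the same.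

I take one more look at the barrier, this time with the method behind the geometries. The barrier in electronic energy above the separated molecules at B3LYP-D3(BJ)/def2-SVP in the gas phase for the trifluoromethyl member, 11.2 kcal/mol, is higher than that for the methylthio member, 8.2 kcal/mol. Now the last question. Does the barrier go along with the C7-C9 distance at the transition state? In this pair the lower barrier in electronic energy above the separated molecules at ωB97M-V/def2-TZVP//B3LYP-D3(BJ)/def2-SVP in the gas phase goes with the longer C7-C9 distance at the transition state.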